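The forecaster could see the two drawn structures, the list of bonds that change, and the level and medium of the calculation; it could see no energy, no geometry and no bond order. The open chain is `N/[N:4]=[C:8](\O)[CH:7]=[CH2:3]`, and the ring is `N[N:4]1[CH2:3][CH:7]=[C:8]1O`. Read from the drawings, N4 carries an amino group and is doubly bonded to C8, which bears the hydroxyl group and is joined to C7, and C7 ends in the methylene carbon C3. In the product C3-N4 forms, so a ring of four atoms closes. C7-C3 drops to a single bond, C8-C7 rises to a double bond, and C8-N4 drops to a single bond. No bond is broken in the drawings.

The forecaster reasoned that the chain would close on itself in a single pericyclic event. It thought that the two donor substituents would open no ionic alternative. The price was expected to lie in reorganizing the pi system and in building a small ring. The forecaster judged that the barrier should sit near that of the all-carbon parent, and it thought that a nucleophilic nitrogen end might take something off. The forecaster held that the ring should lie above the open chain in energy, and it inferred that the transition state would therefore look like the product. For the new bond it expected a separation somewhat under that of the analogous carbon-carbon closure.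

Turning to the calculation, the geometry comes before the energies. The saddle point has a C3-N4 distance of 2.00 Å at the transition state, and the closed ring has a C3-N4 distance of 1.51 Å at the product end of the path. On the course of the path, along the path the bonds change in one stage. A convention is needed for the electronic description: by bond order is meant the Wiberg bond order in the IAO basis, by charge the IAO charge, at B3LYP-D3(BJ)/def2-SVP. The calculation gives a bond order of 0.57 for C3-N4 at the transition state, and C3-N4 has made 57% of its change in bond order. Around the rest of the ring it gives a bond order of 1.30 for C7-C3, a bond order of 1.45 for C8-C7 and a bond order of 1.28 for C8-N4.

For the energies a further convention applies: barriers are counted from the minimum at the reactant end of the path; unless something else is named they are given in electronic energy, in the gas phase, at ωB97M-V/def2-TZVP//B3LYP-D3(BJ)/def2-SVP. The calculation gives a barrier of 47.5 kcal/mol in electronic energy above the minimum at the reactant end of the path at ωB97M-V/def2-TZVP//B3LYP-D3(BJ)/def2-SVP in the gas phase. For the balance between ring and chain it gives a reaction energy of 25.3 kcal/mol in electronic energy between the minima at the two ends of the path at ωB97M-V/def2-TZVP//B3LYP-D3(BJ)/def2-SVP in the gas phase.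

The verdicts can now be taken item by item. On the height of the climb, the blind forecast of 45.0 kcal/mol for the barrier in electronic energy above the minimum at the reactant end of the path at ωB97M-V/def2-TZVP//B3LYP-D3(BJ)/def2-SVP in the gas phase came out 2.5 kcal/mol too low. On the new bond, the blind forecast of 2.05 Å for C3-N4 at the transition state came out 0.05 Å too long, which counts as a hit. On the place of the saddle point along the path, the blind forecast that the transition state would be late does not hold: the saddle point is central.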